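`O=[C:4]([N:7]=[N+:5]=[N-:3])[CH2:2]C1CCCC1`

Two bonds have to be broken and one has to be made: C2-C4 and N7-N5 break, and C2-N7 forms. Two further bonds are drawn differently on the two sides of the arrow. C4-N7 rises to a double bond, and N5-N3, drawn double in the reactant, is drawn triple in `N#N`.

The reactant is `[N-]=[N+]=NC(=O)CC1CCCC1`, with labels `O=[C:4]([N:7]=[N+:5]=[N-:3])[CH2:2]C1CCCC1`. Its azide chain runs N7, N5, N3 and is attached through N7 to the carbonyl carbon C4. C4 also carries the methylene carbon C2, and C2 carries the saturated ring. That ring has five members, and none of its bonds is among those that change. On the product side stand `[N:3]#[N:5]`, made of N3 and N5, and `O=[C:4]=[N:7][CH2:2]C1CCCC1`, in which N7 sits between C4 and C2. Read from the drawings, C2 thus moves from C4 to N7, the oxygen stays on C4, and N5 and N3 go off as a molecule of their own.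

The step drawn here, read from left to right, is a Curtius rearrangement.

The drawings fix the atoms at the two ends of the path; the way between them is open. Three questions follow. Where along the path does the transition state lie? How high is it? Do the bonds change together or one after the other, and if in sequence, which bond moves first?

Answering them calls for a calculation and its conventions. The level is B3LYP-D3(BJ)/def2-SVP in the gas phase and the energies are given in electronic energy, unless something else is named; a barrier is counted from the minimum at the reactant end of the path. Bond orders are Wiberg bond orders in the IAO basis and charges are IAO charges.

Following the path from the reactant end, the first matter is the position of the saddle point. The transition state comes at 25% of the stretch of the path in which the bonds change, and judged by how far the bond changes have come, the transition state is early.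

At that saddle point the molecule is read at the three bonds named at the outset: the new link C2-N7, the old link C2-C4, and the link N7-N5 to the departing nitrogens. 25% into the stretch of the path in which the bonds change, the electronic energy at B3LYP-D3(BJ)/def2-SVP in the gas phase stands at 35.7 kcal/mol above the minimum at the reactant end of the path; C2-N7 is 2.19 Å long (bond order 0.16), C2-C4 is 1.59 Å long (0.78), N7-N5 is 1.81 Å long (0.47).

In the calculation, the climb to that saddle point comes out as a barrier of 35.7 kcal/mol in electronic energy above the minimum at the reactant end of the path at B3LYP-D3(BJ)/def2-SVP in the gas phase. Beside it stands a barrier of 27.4 kcal/mol in electronic energy above the minimum at the reactant end of the path at ωB97M-V/def2-TZVP//B3LYP-D3(BJ)/def2-SVP in the gas phase.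

Now the question of sequence, which can be put for the whole path and for the saddle point alone. For the whole path, along the path the bonds change in one stage. Along the path N7-N5 changes before C2-N7, and along the path N7-N5 changes before C2-C4. A position on the path can also be given to each bond. N7-N5 reaches half of its change at 17% of the stretch of the path in which the bonds change. C2-N7 reaches half of its change at 53% of that stretch, and C2-C4 reaches half of its change at 46% of that stretch. On the single geometry of the saddle point, at the transition state, C2-N7 is less advanced than N7-N5, and at the transition state, N7-N5 is further along than C2-C4.

Then the eye goes back to C2, drawn bonded to C4 on the left of the arrow and to N7 on the right, and to the separation of N5 from N7. 76% into the stretch of the path in which the bonds change, the electronic energy at B3LYP-D3(BJ)/def2-SVP in the gas phase stands at 8.4 kcal/mol below the minimum at the reactant end of the path; C2-N7 is 1.68 Å long (bond order 0.76), C2-C4 is 1.99 Å long (0.14), N7-N5 is 2.52 Å long (0.01). At 76% of that stretch the path is not yet at its end: the energy there lies 37.6 kcal/mol above the minimum at the product end of the path. The whole step carries a -46.0 kcal/mol reaction energy in electronic energy between the minima at the two ends of the path at B3LYP-D3(BJ)/def2-SVP in the gas phase. This step's reaction energy is better taken from ωB97M-V/def2-TZVP, which on the same geometries gives -53.8 kcal/mol.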